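The groups at the reacting atoms can be read straight from the drawing, `C[N-:9][N+:5]#[C:4]C(F)(F)F.Fc1c(F)c(F)c(C[C:7]#[CH:2])c(F)c1F>>C[n:9]1[n:5][c:4](C(F)(F)F)[cH:2][c:7]1Cc1c(F)c(F)c(F)c(F)c1F`: a methyl group stands on N9, a trifluoromethyl group on C4, a methylene link on C7 and one hydrogen on C2.

The step drawn here, read from left to right, is a 1,3-dipolar cycloaddition of a nitrile imine to an alkyne.

The nitrile imine on the left has N9, N5 and C4 in an open chain, with a formal negative charge on N9, a formal positive charge on N5 and a triple bond between N5 and C4. Its partner is a terminal alkyne: C7 and C2 share a triple bond, and the methylene link on C7 leads to a benzene ring that carries five fluorine atoms, one on each remaining ring carbon.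

The product on the right is one neutral molecule, a pyrazole. Its ring has five atoms, running N9, N5, C4, C2, C7 and back to N9. C4-C2 is a new bond, and it joins the carbon bearing the trifluoromethyl group to the carbon bearing the hydrogen. N9-C7 is the other new bond, and it places the methyl-bearing nitrogen next to the carbon bearing the methylene link. N5 carries no substituent in the product, bonded to N9 and C4 alone. No bond between two atoms is gone on the product side: the triple bonds C4-N5 and C2-C7 of the two reactants stand as ring bonds in the pyrazole, and the formal charges on N5 and N9 are absent.

By reaction energy is meant the difference between the separate, relaxed molecules of the two sides; the geometries come from B3LYP-D3(BJ)/def2-SVP and stay the same at both levels; the energies are electronic, in the gas phase. The reaction energy of this step is -111.3 kcal/mol at B3LYP/def2-SVP, -119.2 kcal/mol at B3LYP-D3(BJ)/def2-SVP; that is a shift of -7.9 kcal/mol. In this class, with 384 steps counted, the shift has a median of -7.7 kcal/mol, eight of ten from -9.7 kcal/mol to -5.3 kcal/mol; this step, one of those counted, lies inside that span. As to a further step of the class, the reaction energy at B3LYP-D3(BJ)/def2-SVP is estimated as the one at B3LYP/def2-SVP less 7.7 kcal/mol, with a margin of 2.4 kcal/mol, that span's farthest reach from its median; the margin is on the shift between the two levels alone, not on how accurate either level is. Worked on this step, -111.3 kcal/mol less 7.7 kcal/mol makes -119.0 kcal/mol, against -119.2 kcal/mol at B3LYP-D3(BJ)/def2-SVP; 0.2 kcal/mol apart, inside the margin.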